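Looking at `[CH3:3][OH:7].Clc1ccc([N:2]=[CH2:6])cc1>>[CH2:3]=[O:7].Clc1ccc([NH:2][CH3:6])cc1`, the forecaster judged that a step with no catalyst or metal present would be costly. The step drawn here, read from left to right, is an uncatalysed transfer of two hydrogens from an alcohol to an imine. Partner A is `[CH3:3][OH:7]`, which bears H3, C3, O7 and H7, and partner B is `[CH2:6]=[N:2]c1ccc(Cl)cc1`, which bears N2 and C6. In the drawing, two bonds form, H3-C6 and H7-N2, and two break, H3-C3 and O7-H7. C3-O7 rises to a double bond, and C6-N2 drops to a single bond. The aryl ring on N2 carries a chlorine atom.

The forecaster reasoned that H3 would have to migrate between two carbons along a partly bent path, and that O7 could push it out only modestly. It argued that the chlorine-bearing ring would activate partner B somewhat. The forecaster mistakenly thought that N2 would then be a better proton acceptor, although electron withdrawal by the ring makes that nitrogen less basic. It reasoned that the product from partner A would be a poor one to form, which should place the transition state roughly midway. The forecaster expected the hydride motion to be the more advanced of the two. It expected H3-C3 to be stretched well beyond its normal length, while O7-H7 would be stretched less because the proton should shift only once charge had gathered on N2. The forecaster concluded with a figure for the barrier and a length for each of these two bonds, and it judged the transition state central.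

Now the calculation. Along the path the bonds change in one stage. What follows is electronic energy at ωB97M-V/def2-TZVP on geometries from B3LYP-D3(BJ)/def2-SVP in the gas phase wherever nothing else is named, with each barrier counted from the separated molecules. For the step as a whole the calculation has a reaction energy of -6.3 kcal/mol in electronic energy between the separate, relaxed molecules of the two sides at ωB97M-V/def2-TZVP//B3LYP-D3(BJ)/def2-SVP in the gas phase. Next comes the height of the saddle point. The barrier in electronic energy above the separated molecules in the gas phase, always with the saddle point and the minima on both sides as optimised at B3LYP-D3(BJ)/def2-SVP, comes to 17.2 kcal/mol at B3LYP-D3(BJ)/def2-SVP, 24.8 kcal/mol at B3LYP/6-31G(d), 28.8 kcal/mol at M06-2X/6-311+G(d,p), 26.0 kcal/mol at M06-2X/6-31G(d) and 28.9 kcal/mol at ωB97M-V/def2-TZVP. The blind forecast of 34.0 kcal/mol for the barrier in electronic energy above the separated molecules at ωB97M-V/def2-TZVP//B3LYP-D3(BJ)/def2-SVP in the gas phase lies 5.1 kcal/mol over the calculated value.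

The energy of that saddle point can be split between the partners. The electronic distortion energy of partner A at B3LYP-D3(BJ)/def2-SVP in the gas phase, 57.2 kcal/mol, is larger than that of partner B, 7.6 kcal/mol. Against this cost stands an electronic interaction energy of -47.7 kcal/mol between the two distorted partners at the transition state at B3LYP-D3(BJ)/def2-SVP in the gas phase. On the frontier orbitals of the separate partners, the gap from the HOMO of partner A to the LUMO of partner B at B3LYP-D3(BJ)/def2-SVP, 5.8 eV, is smaller than the gap from the HOMO of partner B to the LUMO of partner A at B3LYP-D3(BJ)/def2-SVP, 7.8 eV.

The geometry comes next, bond by bond. On the carbon side of partner A the path runs from H3-C3 measuring 1.11 Å at the reactant end of the path to H3-C3 measuring 1.28 Å at the transition state. The forecast of 1.38 Å for H3-C3 is 0.10 Å longer than the calculated value and counts as a hit. The hydroxyl end shows O7-H7 measuring 0.98 Å at the reactant end of the path and then O7-H7 measuring 1.33 Å at the transition state. The forecast of 1.20 Å for O7-H7 is 0.13 Å shorter than the calculated value. The new bonds to partner B have H3-C6 measuring 1.51 Å and H7-N2 measuring 1.16 Å. Next come H3-C6 measuring 1.10 Å at the product end of the path and H7-N2 measuring 1.02 Å.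

Lengths alone leave open how much of each bond is present, and bond orders speak to that. The bond orders are of Wiberg's kind, in the IAO basis and the charges are IAO charges, at B3LYP-D3(BJ)/def2-SVP. The bond order of O7-H7 at the transition state, 0.31, is smaller than that of H3-C3, 0.59, and the bond order of H3-C6 at the transition state, 0.35, is smaller than that of H7-N2, 0.58. The bonds between the heavy atoms carry C3-O7 with a bond order of 1.30 at the transition state and C6-N2 with a bond order of 1.41.

How far has each bond come at this point? H3 is the hydrogen passing between the two carbons. H3-C6 has made 37% of its change in bond order, and H3-C3 has made 38% of its change in bond order. H7 is the hydrogen passing from oxygen to nitrogen. H7-N2 has made 62% of its change in bond order, and O7-H7 has made 63% of its change in bond order. The forecast that the hydride motion would be the more advanced, with O7-H7 stretched less than H3-C3, does not hold: the proton is ahead. The four forming and breaking bonds have made 50% of their change in bond order on average. The blind forecast that the transition state would be central holds: the transition state is central.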